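What the forecaster could see was limited to the drawn structures, the bonds that change, the method and the quantities asked for; no computed energy, length or bond order was available to it. The drawn reaction is `[CH2:7]=[CH:2][CH:1]=[CH2:5].CO/[CH:3]=[CH:4]/C#N>>CO[C@@H:3]1[CH2:7][CH:2]=[CH:1][CH2:5][C@H:4]1C#N`. To fix the names, partner A is `[CH2:7]=[CH:2][CH:1]=[CH2:5]`, which bears C1, C2, C5 and C7, and partner B is `CO/[CH:3]=[CH:4]/C#N`, which bears C3 and C4. From the drawing alone anyone can read the following. Partner A is an open chain of four carbons, with C7 and C5 as its methylene ends and C2 and C1 between them. In partner B, C3 bears the methoxy group and C4 bears the cyano group. C7-C3 forms and C5-C4 forms, and the product is a ring of six carbon atoms. Within that ring C2-C1 rises to a double bond, while C7-C2 drops to a single bond, C1-C5 drops to a single bond and C3-C4 drops to a single bond. The path considered is the exo one, and the reacting atoms form a ring of six atoms at the saddle point.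

The forecaster reasoned that the methoxy group pushes electron density into the double bond of partner B, and that the cyano group pulls it out. It mistook C4 for the carbon poor in electrons, which with these two groups is in fact C3, and so reasoned that a chain end of partner A would act as the nucleophile toward C4. On this argument C5-C4 was expected to be the shorter of the two new bonds at the saddle point, and C7-C3 was expected to be the longer. The forecaster thought that the difference should stay limited since partner A carries no substituent. For the barrier, the forecaster judged that the methoxy group would blunt the effect of the cyano group, so that partner B should count as only weakly activated. It reasoned that the exo approach should cost slightly more than the alternative. The forecaster pictured a saddle point lying midway between the two sides of the reaction.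

The optimised geometry comes next, bond by bond. The saddle point has C7-C3 at 2.10 Å at the transition state. For this contact, the forecast of 2.38 Å for C7-C3 was 0.28 Å too long. The other new bond appears as C5-C4 at 2.32 Å. The forecast of 2.17 Å for C5-C4 was 0.15 Å too short, which counts as a hit. However, the guess that C5-C4 would be the shorter of the two new bonds does not hold. At the far side of the reaction the calculation finds C7-C3 at 1.55 Å at the product end of the path and C5-C4 at 1.55 Å. The stationary point itself is characterised by a single imaginary frequency of 550i cm-1, and the path runs in one stage.

The climb to this geometry requires a convention to be fixed: barriers are counted from the separated molecules; unless something else is named they are given in electronic energy, in the gas phase, at PBE0-D3(BJ)/def2-TZVP//B3LYP-D3(BJ)/def2-SVP. With the two molecules taken apart at the saddle-point geometry, the 23.0 kcal/mol of electronic energy to distort partner A, the 15.1 kcal/mol of electronic energy to distort partner B and the electronic interaction energy of -17.4 kcal/mol between them add up to the barrier of 20.7 kcal/mol in electronic energy above the separated molecules at B3LYP-D3(BJ)/def2-SVP in the gas phase. The refined single-point energy yields a 20.7 kcal/mol barrier in electronic energy above the separated molecules at PBE0-D3(BJ)/def2-TZVP//B3LYP-D3(BJ)/def2-SVP in the gas phase. Regarding this height, the blind forecast of 18.5 kcal/mol for the barrier in electronic energy above the separated molecules at PBE0-D3(BJ)/def2-TZVP//B3LYP-D3(BJ)/def2-SVP in the gas phase was 2.2 kcal/mol too low. The product side is described by a reaction energy in electronic energy between the separate, relaxed molecules of the two sides at PBE0-D3(BJ)/def2-TZVP//B3LYP-D3(BJ)/def2-SVP in the gas phase that comes to -42.4 kcal/mol.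

What remains is the place of the saddle point along the way from reactants to product, which is a matter of bond orders. Here bond orders are Wiberg bond orders in the IAO basis and charges are IAO charges, at B3LYP-D3(BJ)/def2-SVP. The population analysis shows C7-C3 with a bond order of 0.44 at the transition state and C5-C4 with a bond order of 0.34. Expressed against the product values, C7-C3 has covered 45% of the way to its product bond order, and C5-C4 has covered 35% of the way to its product bond order. For the pair, the two forming bonds have made 40% of their change in bond order on average. The carbon skeleton around them has C2-C1 with a bond order of 1.40, C7-C2 with a bond order of 1.43 and C1-C5 with a bond order of 1.51, and partner B shows C3-C4 with a bond order of 1.32. On the position of the saddle point, the blind forecast that the transition state would be central does not hold: this is an early transition state.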